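`C[C:9](C)([OH:2])[CH2:1][N:8](N)N`

Four atoms make up the ring in which everything happens here: C9, O2, C1 and N8. In the reactant `C[C:9](C)([OH:2])[CH2:1][N:8](N)N` the hydroxyl oxygen O2 sits on C9, the carbon that also carries two methyl groups, and the nitrogen N8, itself bearing two amino groups, sits on the neighbouring methylene carbon C1. In the product `C[C:9](C)([N:8](N)N)[CH2:1][OH:2]` the two substituents have changed places. The bond between C9 and C1 is kept throughout. Two bonds form, C9-N8 and C1-O2, and two bonds break, C9-O2 and C1-N8. At the transition state the reacting atoms form a ring of four atoms.

The drawn structures leave several things open. Where on the path does the transition state lie? Do the two bonds to nitrogen change as a pair, or one after the other? How high is the barrier for such an exchange of neighbours? And what do the four bonds look like near the product end of the path?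

Two conventions are needed for the discussion. For everything said below on bonding, the bond orders are of Wiberg's kind, in the IAO basis. For the energies, barriers are counted from the minimum at the reactant end of the path; unless something else is named they are given in electronic energy, in the gas phase, at B3LYP-D3(BJ)/def2-SVP.

The place to look is the region near the top of the profile, where all four contacts of the ring can be inspected side by side. In the calculation, 51% into the stretch of the path in which the bonds change, the electronic energy at B3LYP-D3(BJ)/def2-SVP in the gas phase stands at 88.5 kcal/mol above the minimum at the reactant end of the path; C9-N8 is 1.86 Å long (bond order 0.47), C1-O2 is 2.09 Å long (0.25), C9-O2 is 2.20 Å long (0.21), C1-N8 is 1.73 Å long (0.60). As to the location of the saddle point itself, the transition state comes at 52% of the stretch of the path in which the bonds change. A classification is also available: judged by how far the bond changes have come, the transition state is central.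

The question of sequence comes next. For the two bonds to nitrogen, along the path C9-N8 and C1-N8 change together. For the two bonds to oxygen, along the path C9-O2 changes before C1-O2. On the overall form of the profile, the path runs in one stage.

The height of the profile is the remaining energetic question. The computed path has a barrier in electronic energy above the minimum at the reactant end of the path at B3LYP-D3(BJ)/def2-SVP in the gas phase that comes to 88.6 kcal/mol. A single-point evaluation on the same geometries yields a barrier in electronic energy above the minimum at the reactant end of the path at ωB97M-V/def2-TZVP//B3LYP-D3(BJ)/def2-SVP in the gas phase that comes to 88.5 kcal/mol.

What remains is the far side of the summit. There the matter of interest is the state of the two new contacts, to nitrogen at C9 and to oxygen at C1, and the separation reached in the two old ones. Close to the product end, 96% into the stretch of the path in which the bonds change, the electronic energy at B3LYP-D3(BJ)/def2-SVP in the gas phase stands at 33.8 kcal/mol above the minimum at the reactant end of the path; C9-N8 is 1.59 Å long (bond order 0.86), C1-O2 is 1.61 Å long (0.85), C9-O2 is 2.39 Å long (0.02), C1-N8 is 2.14 Å long (0.08).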